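The forecaster could see the two drawn structures, the list of bonds that change, the method and the medium; it could see no energy, no length and no bond order from the calculation. The reactant is `[H]/N=[C:5](/[C:7](N)=[N:2]/C)[CH2:9]C`. In it C5 carries an imine nitrogen, the ethyl group through its methylene carbon C9, and the neighbouring carbon C7. C7 in turn carries an amino group and is doubly bonded to N2, which bears a methyl group. The product is `C[N:2]([C:7](N)=[C:5]=N)[CH2:9]C`. Here the ethyl group sits on N2, and C5 stands between two double bonds as drawn. Reading one structure against the other, C9-C5 breaks and C9-N2 forms. C7-C5 rises to a double bond, and C7-N2 drops to a single bond. The reacting atoms C9, C5, C7 and N2 form a ring of four atoms at the transition state.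

From these structures the forecaster reasoned that a saturated carbon would have to slide across a three-atom chain in a single event. It reasoned that such a migration could find no well-stabilised cyclic arrangement. The migrating carbon was expected to hang between both ends of the chain, bound only weakly to each. The forecaster thought that the amino group on C7 and the methyl group on N2 would offer some help, but it judged that this help would not make the shift an easy one. A very demanding climb was therefore expected. The forecaster argued that the cumulated product should lie above the conjugated reactant, and it concluded that this should pull the transition state toward the product side. For the geometry it pictured a bridged species. The breaking bond was expected to be stretched beyond a normal single bond, and the forming bond was expected to be the shorter of the two yet still unfinished.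

The geometry comes before the energies. As reference for the breaking bond, the optimised structures have C9-C5 at 1.51 Å at the reactant end of the path. The finished new bond appears as C9-N2 at 1.45 Å at the product end of the path. At the saddle point the migrating carbon is found with C9-N2 at 2.07 Å at the transition state. On this distance, the forecast of 2.00 Å for C9-N2 was 0.07 Å too short, which counts as a hit. The other contact of the migrating carbon appears as C9-C5 at 2.42 Å. The forecast of 2.15 Å for C9-C5 was 0.27 Å too short.

The question of height needs a convention: barriers are counted from the minimum at the reactant end of the path; unless something else is named they are given in electronic energy, in the gas phase, at ωB97M-V/def2-TZVP//B3LYP-D3(BJ)/def2-SVP. Two other functionals are available for comparison. One of them yields a 93.1 kcal/mol barrier in electronic energy above the minimum at the reactant end of the path at B3LYP-D3(BJ)/def2-SVP in the gas phase. Another yields a 99.6 kcal/mol barrier in electronic energy above the minimum at the reactant end of the path at M06-2X/def2-TZVP//B3LYP-D3(BJ)/def2-SVP in the gas phase. The reference method arrives at a 98.6 kcal/mol barrier in electronic energy above the minimum at the reactant end of the path at ωB97M-V/def2-TZVP//B3LYP-D3(BJ)/def2-SVP in the gas phase. Concerning the climb, the blind forecast of 60.0 kcal/mol for the barrier in electronic energy above the minimum at the reactant end of the path at ωB97M-V/def2-TZVP//B3LYP-D3(BJ)/def2-SVP in the gas phase was 38.6 kcal/mol too low. The two ends of the path are separated by a reaction energy of 40.3 kcal/mol in electronic energy between the minima at the two ends of the path at ωB97M-V/def2-TZVP//B3LYP-D3(BJ)/def2-SVP in the gas phase.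

What remains is how far the bonds have come at the saddle point, and for this a second convention applies: bond orders are Wiberg bond orders in the IAO basis and charges are IAO charges, at B3LYP-D3(BJ)/def2-SVP. The migrating carbon keeps a C9-C5 bond order of 0.41 at the transition state and has acquired a C9-N2 bond order of 0.39. In terms of progress, C9-C5 stands at 60% of its change in bond order, and C9-N2 stands at 39% of its change in bond order. The computed path adds that along the path the bonds change in one stage. Over both bonds, on average the two forming and breaking bonds stand at 49% of their change in bond order at the transition state. As to the place of the saddle point, the blind forecast that the transition state would be late does not hold: the transition state is central.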